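The problem as it is set: for the rearrangement `C[C:5](=O)[C@@H:9](O)N[CH:2]=[CH2:8]>>C[C:5](=O)[CH2:8][C@H:2]1N[C@@H:9]1O`, how high is the barrier, and where between reactant and product does the transition state stand? The convention of the answer is this: barriers are counted from the reactant as the data set optimised it on its own; unless something else is named they are given in electronic energy, in the gas phase, at B3LYP-D3/TZVP. The RGD1 data set reports no path followed from this saddle point at a DFT level; it assigned the saddle point to this reaction with a trained classifier; the energies, at B3LYP-D3/TZVP, are the set's own, and the bond orders and charges are ours, at B3LYP-D3(BJ)/def2-SVP on the set's geometries.

What has to be known before anything else is which bonds change. In the reactant, C9 bears a hydroxyl group, the nitrogen and the acetyl carbon C5, and the nitrogen bears the vinyl group made of C2 and C8. In the product, C9, the nitrogen and C2 make a ring of three atoms, and the acetyl group sits on C8. So C9-C5 breaks, C5-C8 forms, C9-C2 forms, and C2-C8 drops to a single bond. The four reacting carbons form a ring of four atoms at the saddle point.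

What would one expect from the structures alone? The forecaster reasoned that the nitrogen lone pair should make C8 nucleophilic and C2 a suitable partner for C9. It reasoned that the hydroxyl group would stabilise positive character on C9 as the acetyl group departs, so the breaking bond should be long. Ring closure was expected to be less advanced than the fragmentation, so the new ring bond should be stretched as well. The forecaster thought that charge separation with nothing around to support it should be costly, and that closing the small ring would add to the cost.

How long are the changing bonds at the saddle point? The calculation gives lengths of 1.90 Å for C9-C2 and 1.77 Å for C5-C8 and 1.96 Å for C9-C5 at the transition state. On the ring-closing bond: the forecast of 2.10 Å for C9-C2 is 0.20 Å longer than the calculated value. On the breaking bond: the forecast of 2.15 Å for C9-C5 is 0.19 Å longer than the calculated value.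

Lengths alone do not say how far a bond has changed, and for that a definition is needed: bond orders are Wiberg bond orders in the IAO basis and charges are IAO charges, at B3LYP-D3(BJ)/def2-SVP on the data set's geometries. On the acetyl carbon's new bond and the ring bond: the bond order of C9-C2 at the transition state, 0.28, is smaller than that of C5-C8, 0.62. For the breaking bond the calculation gives a C9-C5 bond order of 0.50 at the transition state, and for the former double bond a C2-C8 bond order of 1.21. Measured as shares of the change, C5-C8 has made 63% of its change in bond order, while C9-C2 has made 30% of its change in bond order and C9-C5 has made 45% of its change in bond order. Which pairs can be ranked? At the transition state, C5-C8 is further along than C9-C2, and C5-C8 is further along than C9-C5 at the transition state.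

Is there the charge separation that was spoken of? On the migrating carbon and its new partner the calculation finds 0.35 e on C5 at the transition state and -0.35 e on C8. The two ring-closing carbons carry 0.07 e on C9 and 0.12 e on C2.

Where does the saddle point stand overall? By the calculation, on average the three forming and breaking bonds stand at 46% of their change in bond order, and this is a central transition state.

Now the height. The calculation gives an 81.7 kcal/mol barrier in electronic energy at B3LYP-D3/TZVP in the gas phase (above the reactant as the data set optimised it on its own). On the barrier: the blind forecast of 48.0 kcal/mol for the barrier in electronic energy at B3LYP-D3/TZVP in the gas phase (above the reactant as the data set optimised it on its own) lies 33.7 kcal/mol under the calculated value. What of the two sides against each other? The calculation gives a 13.5 kcal/mol reaction energy in electronic energy at B3LYP-D3/TZVP in the gas phase (between the molecules of the two sides, each as the data set optimised it on its own). The way back has a 68.2 kcal/mol reverse barrier in electronic energy at B3LYP-D3/TZVP in the gas phase (above the product as the data set optimised it on its own).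

Answer: a barrier of 81.7 kcal/mol in electronic energy at B3LYP-D3/TZVP in the gas phase (above the reactant as the data set optimised it on its own); a central transition state.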